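The question is how high the barrier is for the step `c1(ccc(nc1)NC(c1c2c(ccc1)c[c:2](c(C=O)n2)[O-:3])=O)C(F)(F)F.c1c(ccc(c1)[CH2:4][Br:5])F>>c1c(C(F)(F)F)ccc(NC(c2c3c(c[c:2]([O:3][CH2:4]c4ccc(F)cc4)c(C=O)n3)ccc2)=O)n1.[Br-:5]`, and how long the two changing bonds are at the saddle point. The forecaster pictured O3 attacking C4 from the side opposite Br5. The forecaster expected a weak anion, because its charge should spread into the quinoline ring, the formyl group and, it mistakenly thought, the ring nitrogen, which is meta to the oxide and cannot take the charge by resonance. The forecaster thought the amide and trifluoromethylpyridine portion would stabilise the anion further. Such an anion should be much less eager than a simple phenoxide, and that should raise the barrier. The forecaster argued that the benzylic carbon would work the other way, since the ring should delocalise the developing charge. Bromide was thought to be an excellent leaving group. The forecaster judged that the para fluorine would have a small effect. The forecaster assumed that the two partners would be held together by contacts between the anion and the benzylic hydrogens or ring. It reasoned that some of this attraction would be lost at the saddle point. The forecaster concluded with a single value for the barrier from these opposing effects. The forecaster expected the reaction to be not greatly exothermic because the oxide should be stabilised. It reasoned that the transition state should be fairly central. It concluded that C4-Br5 should be stretched there and that O3-C4 should stay well beyond its final length.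

The step is a halide displacement at carbon by an aryloxide. As drawn, O3 is bonded to C2 and carries the negative charge, while C4 is bonded to Br5. The bond O3-C4 forms, C4-Br5 breaks, and Br5 leaves as bromide.

Behind both geometries and energies stands the neural network potential OrbMol v2. The zero is the complex of both partners, in gas-phase free energy (298 K, 1 atm, low modes after Grimme), if nothing else is said. The calculation shows a 17.4 kcal/mol barrier. The blind guess of 13.0 kcal/mol for the barrier lay 4.4 kcal/mol too low. The path started from a single starting conformer.

Now the geometry. The computed structure shows an angle O3-C4-Br5 of 166° in the transition state. Bond orders (Wiberg) and charges are from GFN2-xTB. The bonds around C4 show O3-C4 with a bond order of 0.39 in the transition state, C4-Br5 with a bond order of 0.37 and C2-O3 with a bond order of 1.31.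

On the bromine side of C4, the calculation finds C4-Br5 measuring 1.98 Å at the path's reactant end and C4-Br5 measuring 2.62 Å at the saddle. The guess of 2.35 Å for C4-Br5 turned out 0.27 Å too short. The oxygen side of C4 shows O3-C4 of length 1.45 Å at the path's end and O3-C4 measuring 1.92 Å in the transition state. The guess of 2.00 Å for O3-C4 was 0.08 Å too long. The potential was trained to match ωB97M-V/def2-TZVPD.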